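`CO[C:4]([CH:7]=[CH2:1])=[CH2:3].N#C[C:2]#[CH:8]>>CO[C:4]1=[CH:7][CH2:1][CH:8]=[C:2](C#N)[CH2:3]1`

`C[C:4]([CH:7]=[CH2:1])=[CH2:3].N#C[C:2]#[CH:8]>>C[C:4]1=[CH:7][CH2:1][CH:8]=[C:2](C#N)[CH2:3]1`

As drawn, from left to right, either reaction is a Diels-Alder reaction with an alkyne as the dienophile.

The two structures differ at one place: C4 carries a methoxy group in the methoxy member and a methyl group in the methyl member. Each member starts from a four-carbon diene, the chain C1, C7, C4, C3, with methylene ends at C1 and C3 and a hydrogen on C7. The partner in both is a small alkyne: C2 and C8 share the triple bond, C2 bears a cyano group and C8 bears a hydrogen. In both members two new bonds form, C1-C8 and C3-C2, and no bond breaks outright. C1-C7 drops to a single bond, as does C4-C3; C7-C4 rises to a double bond, and the triple bond C8-C2 ends as a double bond. The changed group stands on C4, an atom that gains no new bond. C4 sits next to C3, one end of a new bond. The methoxy group is joined to C4 through its oxygen. The products are six-membered carbon rings, running C4, C7, C1, C8, C2, C3, with the cyano group on C2 and the changed group on C4.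

One set of geometries, from B3LYP-D3(BJ)/def2-SVP, serves both kinds of energy, and the harmonic frequencies come from there too; the level and the medium stay the same throughout: B3LYP-D3(BJ)/def2-SVP, in the gas phase; no lower barrier is named where the two lie within 1.0 kcal/mol; the zero of both barriers is the separated molecules; for the free energies every molecule counts as an ideal gas at 1 atm and 298.15 K; the free energy, unlike the electronic energy, counts that two separate molecules give up free motion to reach one saddle point.

In electronic energy, the methoxy member has a barrier of 14.6 kcal/mol and the methyl member one of 13.8 kcal/mol; with 0.8 kcal/mol between the two, the barriers are too close to call.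

In free energy the barrier is 26.4 kcal/mol for the methoxy member and 25.2 kcal/mol for the methyl member: the methyl member has the lower barrier, by 1.2 kcal/mol.

Between electronic energy and free energy the two barriers move by +11.8 kcal/mol (the methoxy member) and +11.4 kcal/mol (the methyl member); taken as the methyl member's barrier less the methoxy member's, the gap is -0.8 kcal/mol in electronic energy and -1.2 kcal/mol in free energy, a move of 0.4 kcal/mol.

Taking the counted pairs of the class together, 215 pairs of 239 reactions, 12.5 kcal/mol is the median size of a barrier's move and 0.4 kcal/mol that of a gap's; eight of ten gaps move by 0.7 kcal/mol or less; of the 138 pairs whose gap is called in electronic energy, the order in free energy is the same in 126, the reverse in none and too close to call in 12; the class's count takes in this pair too.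

With a further pair of the class in view, the gap in electronic energy stands for the gap in free energy, give or take 0.7 kcal/mol in eight cases of ten; against a gap's 0.4 kcal/mol, a barrier's own median move is 12.5 kcal/mol: twice as much or more; how true the harmonic treatment is lies outside these numbers.

For this pair the gap's move is 0.4 kcal/mol: within the 0.7 kcal/mol that covers eight cases of ten; in electronic energy the two are too close to call; in free energy the methyl member has the lower barrier.

How often such an estimate holds was counted on some computed cases of the class; for further cases it may hold less often.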